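Here are the bonds to watch in `C[Se:8]c1ccoc1.C[C:4](=[O:3])[O:9][OH:6]>>C[Se@:8](c1ccoc1)=[O:6].C[C:4]([OH:3])=[O:9]`: two have to be made, Se8-O6 and H6-O3, and two have to be broken, O6-H6 and O6-O9. As drawn, from left to right, this step is an oxidation of a selenide to the selenoxide by a peracid.

Read the drawing with me, atom by atom. On the left, Se8 carries a methyl group and a five-membered ring with one oxygen atom in it. In the other molecule, C4 carries a methyl group, O3 and O9; O9 is joined to O6, and O6 carries H6. Now look at the right-hand side. Se8 has gained O6 and keeps its methyl group and its ring, and the former H6 sits on O3. So O6 changes partner, from O9 to Se8, and H6 changes partner too, from O6 to O3. You can also see that O9-C4 rises to a double bond and C4-O3 drops to a single bond. Notice that O3 and O6 both start in the same molecule, so H6 stays within that molecule as drawn.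

You need two conventions for what comes next. By bond order is meant the Wiberg bond order in the IAO basis, by charge the IAO charge. What follows is electronic energy at B3LYP-D3(BJ)/def2-SVP in the gas phase, with each barrier counted from the complex of the two partners, wherever nothing else is named.

Start with the distance Se8-O6 and with O6-O9, and keep H6 in view. 2% of the way along the stretch of the path in which the bonds change, the electronic energy at B3LYP-D3(BJ)/def2-SVP in the gas phase lies 6.2 kcal/mol above the complex of the two partners; Se8-O6 measures 2.62 Å (bond order 0.09), H6-O3 measures 1.81 Å (0.09), O6-H6 measures 0.99 Å (0.75), O6-O9 measures 1.47 Å (0.89).

Where does the transition state lie? The transition state lies at 38% of the stretch of the path in which the bonds change.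

And how high is that point? Computed, the climb comes to a 10.9 kcal/mol barrier above the complex of the two partners, in electronic energy at B3LYP-D3(BJ)/def2-SVP in the gas phase. Right beside it stands a 19.4 kcal/mol barrier above the complex of the two partners, in electronic energy at ωB97M-V/def2-TZVP//B3LYP-D3(BJ)/def2-SVP in the gas phase.

Is this transition state early or late? Early or late is judged here by the bond orders: on average the four forming and breaking bonds have come 25% of their way at the transition state (early under 40%, late over 60%), which makes it early; the place on the way, in per cent of the stretch, is a second measure.

Which bonds have come further at the transition state? Se8-O6 is further along than O6-H6 at the transition state, and O6-O9 is further along than H6-O3 at the transition state.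

Do the four bonds change together or one after the other? Along the path O6-H6 lags behind O6-O9, and along the path Se8-O6 changes before H6-O3. Along the path H6-O3 and O6-H6 change together, and along the path the bonds change in one stage.

By what point has each bond made half of its change? O6-O9 has made half of its change by 43% of the stretch of the path in which the bonds change, and Se8-O6 has made half of its change by 52% of that stretch. H6-O3 has made half of its change by 90% of that stretch, and O6-H6 has made half of its change by 91% of that stretch.

Now turn your eye to H6, between O6 and O3, and to the distance O6-O9. 99% of the way along the stretch of the path in which the bonds change, the electronic energy at B3LYP-D3(BJ)/def2-SVP in the gas phase lies 10.7 kcal/mol below the complex of the two partners; Se8-O6 measures 1.79 Å (bond order 1.03), H6-O3 measures 1.09 Å (0.60), O6-H6 measures 1.46 Å (0.25), O6-O9 measures 2.33 Å (0.04).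

Note that the point at 99% of that stretch is not the path's end: its energy stands 26.3 kcal/mol above the minimum at the product end of the path. The calculation gives a reaction energy that comes to -37.0 kcal/mol between the minima at the two ends of the path, in electronic energy at B3LYP-D3(BJ)/def2-SVP in the gas phase.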